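On seeing `[CH3:7][O:2][CH2:8][N:4](N)O` set beside `[CH2:8]=[O:2]` and `[CH3:7][N:4](N)O`, the forecaster thought of a methyl shift held inside a small ring. The drawn structures give the frame. In the reactant the methyl carbon C7 is bonded to O2, O2 to the methylene carbon C8, and C8 to N4, which also bears an amino and a hydroxyl group. In the products C7 is bonded to N4, and C8 and O2 make up the carbonyl compound. Between the two pictures C7-N4 forms, C7-O2 breaks and C8-N4 breaks, while C8-O2 rises to a double bond. The reacting atoms C7, O2, C8 and N4 form a ring of four.

The forecaster reasoned that a methyl group handed between two heteroatoms in so small a ring would meet both partners at a strongly bent angle, so that overlap at the methyl carbon should be poor. It reasoned that the amino and hydroxyl groups would make the nitrogen a weaker nucleophile than a simple amine nitrogen, which should keep the barrier up. The forecaster argued that a lone pair on oxygen would push toward the carbonyl while the bond from methylene carbon to nitrogen lengthened, so that charge separation should stay moderate. The barrier was expected to be governed by the methyl transfer. For the geometry, the forecaster pictured the methyl carbon roughly equidistant from oxygen and nitrogen, with its old bond to oxygen expected to be clearly stretched. The forecaster assumed that fragmentation and methyl transfer would advance jointly, so that the methylene-nitrogen bond should be stretched to a like degree. A central transition state was the guess that the forecaster drew from this.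

The geometry of the saddle point comes next: the calculation gives 2.14 Å for C7-N4 and 2.16 Å for C7-O2 and 1.51 Å for C8-N4 at the transition state. For the electronic side a convention is needed: the charges are IAO charges and the bond orders are of Wiberg's kind, in the IAO basis, at B3LYP-D3(BJ)/def2-SVP on the data set's geometries. On these terms the calculation gives a bond order of 0.41 for C7-N4 at the transition state and a bond order of 0.42 for C7-O2. The bond that holds the two fragments shows a bond order of 0.87 for C8-N4, and the carbonyl in the making shows a bond order of 1.15 for C8-O2. On how far each bond has come: C7-N4 has made 40% of its change in bond order, C7-O2 has made 57% of its change in bond order, and C8-N4 has made 12% of its change in bond order. Two comparisons are settled by the calculation: at the transition state, C7-N4 is further along than C8-N4, and at the transition state, C8-N4 is less advanced than C7-O2. As an overall figure, on average the three forming and breaking bonds stand at 36% of their change in bond order at the transition state. The charges in the ring are given as C7 with a charge of -0.26 e, O2 with a charge of -0.58 e and N4 with a charge of 0.13 e.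

The question of height remains, and it needs its own convention: unless something else is named, an energy here is an electronic energy at B3LYP-D3/TZVP in the gas phase, and a barrier is counted from the reactant as the data set optimised it on its own. The energies are the RGD1 data set's own, at B3LYP-D3/TZVP; the set assigned the saddle point to this reaction with a trained classifier and reports no path followed from it at a DFT level; bond orders and charges are ours, at B3LYP-D3(BJ)/def2-SVP on the data set's geometries. For the forward step the calculation gives a barrier of 69.8 kcal/mol in electronic energy at B3LYP-D3/TZVP in the gas phase (above the reactant as the data set optimised it on its own). Between the two sides it gives a reaction energy of 10.4 kcal/mol in electronic energy at B3LYP-D3/TZVP in the gas phase (between the molecules of the two sides, each as the data set optimised it on its own). For the back reaction it gives a reverse barrier of 59.4 kcal/mol in electronic energy at B3LYP-D3/TZVP in the gas phase (above the separate products, each as the data set optimised it on its own).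

The verdicts can be taken item by item. On the height: the blind forecast of 52.0 kcal/mol for the barrier in electronic energy at B3LYP-D3/TZVP in the gas phase (above the reactant as the data set optimised it on its own) came out 17.8 kcal/mol too low. On the bond from the methyl carbon to oxygen: the blind forecast of 2.05 Å for C7-O2 at the transition state came out 0.11 Å too short, which counts as a hit. On the bond between the methylene carbon and nitrogen: the forecast of 1.95 Å for C8-N4 came out 0.44 Å too long. On the position of the saddle point: the blind forecast that the transition state would be central does not hold: the saddle point is early.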